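Bonds to make and break in `COc1cccc([C@:8]2(C)[CH2:1][C:7](=O)[O:6]2)c1>>COc1cccc([C:8](C)=[O:6])c1.O=[C:7]=[CH2:1]`: C1-C8 breaks, O6-C7 breaks, C1-C7 rises to a double bond and C8-O6 rises to a double bond. The step drawn here, read from left to right, is a [2+2] cycloreversion of a beta-lactone to a ketene and a carbonyl compound. Left side, for my notes: one molecule, `COc1cccc([C@:8]2(C)[CH2:1][C:7](=O)[O:6]2)c1`, with a four-membered ring made of O6, C7, C1 and C8. O6 is the ring oxygen, bonded to both C7 and C8. C7 is the lactone's carbonyl carbon, and its carbonyl oxygen lies outside the ring and carries no label. C1 is a plain methylene joining C7 to C8, with two hydrogens and no substituent. C8 is the crowded-looking corner only in the sense of the drawing: a quaternary stereocentre, drawn with a defined configuration, that bears a methyl group and an aryl ring with a methoxy group meta to the point of attachment. Right side: two molecules. One is `COc1cccc([C:8](C)=[O:6])c1`, an aryl methyl ketone, and the former ring oxygen O6 is now its carbonyl oxygen, on C8. C8 has no stereocentre here. The other is ketene, `[CH2:1]=[C:7]=O`, with C1 as its methylene end and C7 as the carbon that holds the unlabelled oxygen. The ring's atoms are now shared out: C8 and O6 in the ketone, C1 and C7 in the ketene. Geometries, harmonic frequencies and energies are all computed at B3LYP-D3(BJ)/def2-SVP in the gas phase; in this class one molecule becomes two; the two reaction energies told here are taken between the separate, relaxed molecules of the two sides, as the product side's energy less the reactant side's; free energies are for ideal gases at 298.15 K, each species at 1 atm. This step's reaction energy is 25.3 kcal/mol in electronic energy and 8.4 kcal/mol in free energy: a correction of -16.9 kcal/mol. -13.4 kcal/mol is the entropy term by itself: splitting one molecule into two trades vibration for translation and rotation; the remaining -3.5 kcal/mol of the correction comes from zero-point energy and thermal enthalpy. Over 8,144 computed steps of every class in which one molecule becomes two (up to 24 non-hydrogen atoms), the corrections centre on a median of -15.1 kcal/mol, with four in five between -17.1 kcal/mol and -13.3 kcal/mol; without a class to go by, the estimate is the electronic reaction energy less 15.1 kcal/mol, give or take 2.0 kcal/mol. That margin comes from the steps counted, most of which lose a small molecule, and does not hold for every class: many steps that split a molecule take off about 18 kcal/mol. Among 167 counted steps of this class the median correction is -17.5 kcal/mol; -18.4 kcal/mol to -16.9 kcal/mol holds four in five; the step told here stands at the upper end of that range. With the class known, take 17.5 kcal/mol off a further step's electronic reaction energy to get the one in free energy, with a margin of 0.9 kcal/mol, as far as that range reaches from the median; it is the correction's spread that the margin measures: how accurate the reaction energy is at this level is another matter. For this step the count of molecules alone leads to 10.2 kcal/mol, the calculation to 8.4 kcal/mol: a gap of 1.8 kcal/mol, inside the count's margin of 2.0 kcal/mol. By the class's median, 25.3 kcal/mol less 17.5 kcal/mol, the estimate for this step is 7.8 kcal/mol: a gap of 0.6 kcal/mol to the computed 8.4 kcal/mol, inside the class's margin of 0.9 kcal/mol; on this step the class's rule is the closer of the two.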